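How much of the product is already there when this pair reaches its transition state? We start from the drawing on the board: `C[C:8]#[N+:9][N-:1]c1ccc(F)cc1.FC(F)(F)[C:7]#[N:6]>>C[c:8]1[n:9][n:1](-c2ccc(F)cc2)[c:7](C(F)(F)F)[n:6]1`. As drawn, from left to right, this step is a 1,3-dipolar cycloaddition of a nitrile imine to a cyano group. Partner A is `C[C:8]#[N+:9][N-:1]c1ccc(F)cc1`, which bears N1, C8 and N9, and partner B is `[N:6]#[C:7]C(F)(F)F`, which bears N6 and C7.

Let us stay with the drawing a moment and read each end of it. On the left, C8 carries a methyl group and N1 carries a fluorophenyl ring. N9 has a formal plus charge and N1 a formal minus charge. In partner B, a trifluoromethyl group sits on C7. On the right, we have a five-membered ring. The drawing asks for two new bonds, C8-N6 and N1-C7, and nothing is marked as breaking. C8-N9 and N6-C7 are drawn as triple bonds on the left and as ring bonds on the right.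

That leaves us with several open questions. How long are the forming bonds at the saddle point? Which partner hands over electrons, and what does each partner pay to bend into shape?

We begin with geometry. The optimised transition state has 2.25 Å for C8-N6 and 2.21 Å for N1-C7 at the transition state. For scale, the product has a C8-N6 distance of 1.37 Å at the product end of the path and an N1-C7 distance of 1.37 Å.

For the bonds themselves we need a scale: bond orders are Wiberg bond orders in the IAO basis and charges are IAO charges, at B3LYP-D3(BJ)/def2-SVP. Which of the two new bonds has come further? The saddle point carries a C8-N6 bond order of 0.20 at the transition state and an N1-C7 bond order of 0.23. C8-N6 has made 15% of its change in bond order, and N1-C7 has made 18% of its change in bond order. At the transition state, N1-C7 and C8-N6 are about equally far along. The bonds drawn triple in the partners stand at a C8-N9 bond order of 2.17 at the transition state and an N6-C7 bond order of 2.63. Where on the path does this put us? The transition state is early, and along the path the bonds change in one stage.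

Now we turn to energies: unless something else is named, barriers are counted from the complex of the two partners and given in electronic energy with zero-point energy, in the gas phase, at ωB97M-V/def2-TZVP//B3LYP-D3(BJ)/def2-SVP. Which partner hands over electrons? We can set the two possible directions side by side in the frontier orbitals: the gap from the HOMO of partner B to the LUMO of partner A at B3LYP-D3(BJ)/def2-SVP, 9.7 eV, is larger than the gap from the HOMO of partner A to the LUMO of partner B at B3LYP-D3(BJ)/def2-SVP, 4.5 eV. The charges at the saddle point give the direction of flow: partner A has given up 0.15 e of charge at the transition state, and partner B has taken up 0.15 e of charge at the transition state.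

What does the bending cost each partner? The electronic distortion energy of partner B at B3LYP-D3(BJ)/def2-SVP in the gas phase, 5.4 kcal/mol, is smaller than that of partner A, 11.0 kcal/mol. On the other side of the ledger stands an electronic interaction energy of -19.6 kcal/mol between the two distorted partners at the transition state at B3LYP-D3(BJ)/def2-SVP in the gas phase.

How high is the climb, then? The calculation gives a barrier of 7.1 kcal/mol at ωB97M-V/def2-TZVP//B3LYP-D3(BJ)/def2-SVP in the gas phase, in electronic energy with zero-point energy, above the complex of the two partners. And where does the step end? It ends with a -78.6 kcal/mol reaction energy at ωB97M-V/def2-TZVP//B3LYP-D3(BJ)/def2-SVP in the gas phase, in electronic energy with zero-point energy, between the minima at the two ends of the path.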